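Look first at what hangs on each reacting atom. The azide `C=CC[N:5]=[N+:3]=[N-:4]` has an allyl group on N5, the central nitrogen N3 next to it, and a bare terminal nitrogen N4 at the end of the chain. The alkene `C/[CH:7]=[CH:6]\OC(F)(F)F` has a group on each of its two carbons: C6 carries the trifluoromethoxy group through its oxygen, and C7 carries a methyl group.

These two partners can meet in two ways. In one pairing, `C=CC[N:5]=[N+:3]=[N-:4].C/[CH:7]=[CH:6]\OC(F)(F)F>>C=CC[N:5]1[N:3]=[N:4][C@@H:6](OC(F)(F)F)[C@H:7]1C`, N5-C7 and N4-C6 form, and the trifluoromethoxy-bearing carbon ends up on the terminal nitrogen. In the other, `C=CC[N:5]=[N+:3]=[N-:4].C/[CH:7]=[CH:6]\OC(F)(F)F>>C=CC[N:5]1[N:3]=[N:4][C@H:7](C)[C@@H:6]1OC(F)(F)F`, N5-C6 and N4-C7 form, and that carbon ends up on the substituted nitrogen, the one with the allyl group. Either way, the C6-C7 double bond drops to a single bond, N5-N3 drops to a single bond, and the double bond of the allyl group stays as drawn. Each product holds a five-membered ring made of N5, N3, N4, C6 and C7. For a chemist planning this reaction, the question is plain: which nitrogen ends up on C6?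

The forecaster reasoned that the oxygen on C6 would make the alkene behave like an enol ether. It reasoned that the trifluoromethyl group would weaken that donation and that enough would remain for the alkene to be the nucleophilic partner. The forecaster thought that C7 would be the nucleophilic carbon and that the oxygen would support positive charge on C6. The forecaster judged that N4 would be the electrophilic end of the azide and that N5 would be the nucleophilic end. The forecaster expected that N4 would bond to C7 and that N5 would bond to C6. The forecaster expected that the path with the trifluoromethoxy-bearing carbon at the substituted nitrogen would have the lower barrier. It reasoned that the other path would mismatch the polarity and that the weakened donation would keep the gap moderate.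

The level is ωB97M-V/def2-TZVP//B3LYP-D3(BJ)/def2-SVP in the gas phase, the energies are given in electronic energy and a barrier is counted from the separated molecules, unless something else is named. On the pairing itself, the blind forecast that the trifluoromethoxy-bearing carbon at substituted nitrogen path would have the lower barrier holds: the barrier in electronic energy above the separated molecules at ωB97M-V/def2-TZVP//B3LYP-D3(BJ)/def2-SVP in the gas phase on the trifluoromethoxy-bearing carbon at substituted nitrogen path, 20.9 kcal/mol, is lower than that on the trifluoromethoxy-bearing carbon at terminal nitrogen path, 22.2 kcal/mol. The blind forecast of 2.5 kcal/mol for the gap by which the trifluoromethoxy-bearing carbon at substituted nitrogen path would lie below the other, both barriers taken in electronic energy above the separated molecules at ωB97M-V/def2-TZVP//B3LYP-D3(BJ)/def2-SVP in the gas phase, came out 1.2 kcal/mol too large, which counts as a hit.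

Now to the transition states, where the reacting atoms form a ring of five atoms on each path. The bond orders are of Wiberg's kind, in the IAO basis, at B3LYP-D3(BJ)/def2-SVP. Take the path that joins N5 to C7: N5-C7 at the transition state of the trifluoromethoxy-bearing carbon at terminal nitrogen path, 2.14 Å, and N4-C6, 2.13 Å, are about the same. In bond order, N5-C7 has made 34% of its change in bond order at the transition state of the trifluoromethoxy-bearing carbon at terminal nitrogen path, and N4-C6 has made 36% of its change in bond order. The path that joins N5 to C6 has its own two distances: N4-C7 at the transition state of the trifluoromethoxy-bearing carbon at substituted nitrogen path, 2.09 Å, is shorter than N5-C6, 2.18 Å. On the bond-order scale, N5-C6 has made 30% of its change in bond order at the transition state of the trifluoromethoxy-bearing carbon at substituted nitrogen path, and N4-C7 has made 39% of its change in bond order. Where do these saddle points sit along their paths? The transition state is early in both paths.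

With both paths followed this far, the two can be set side by side. The trifluoromethoxy-bearing carbon at substituted nitrogen path is favoured over the trifluoromethoxy-bearing carbon at terminal nitrogen path, of the paths computed, and the barrier in electronic energy above the separated molecules at ωB97M-V/def2-TZVP//B3LYP-D3(BJ)/def2-SVP in the gas phase of the trifluoromethoxy-bearing carbon at terminal nitrogen path lies 1.3 kcal/mol above that of the trifluoromethoxy-bearing carbon at substituted nitrogen path.

The ring products come next. The reaction energy in electronic energy between the separate, relaxed molecules of the two sides at ωB97M-V/def2-TZVP//B3LYP-D3(BJ)/def2-SVP in the gas phase on the trifluoromethoxy-bearing carbon at terminal nitrogen path, -31.9 kcal/mol, is higher than that on the trifluoromethoxy-bearing carbon at substituted nitrogen path, -35.6 kcal/mol. One more pair of barriers belongs beside these: the barrier in electronic energy above the separated molecules at B3LYP-D3(BJ)/def2-SVP in the gas phase on the trifluoromethoxy-bearing carbon at terminal nitrogen path, 15.3 kcal/mol, is higher than that on the trifluoromethoxy-bearing carbon at substituted nitrogen path, 13.7 kcal/mol.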